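Here are two small molecules; read from the drawing which groups sit on and next to the reacting atoms: `C[CH:1]([CH3:2])[CH3:3].CC(N)(O)[CH:7]=[O:8]>>C[CH:1]=[CH2:2].CC(N)(O)[CH:7]([OH:8])[CH3:3]`. Sorted by what happens to the bonds, this step stands with steps that start from two molecules, from a public data set, recomputed at one level, in which likewise a carbon-carbon bond forms, a hydrogen-oxygen bond forms, a carbon-carbon bond breaks, a carbon-hydrogen bond breaks, a carbon-carbon single bond becomes a double bond and a carbon-oxygen double bond becomes a single bond. The class takes in which changing bonds share an atom and leaves out all else in a structure; in size the members go up to 10 non-hydrogen atoms.

What is the molecule on the left? It is isobutane: a central carbon, C1, with one hydrogen and three methyl groups. Two of those methyl groups carry labels: C2, with one of its hydrogens called H2 here, and C3. The third methyl group on C1 has no label.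

And its partner? It is an aldehyde: C7 bears one hydrogen and a double bond to O8. Next to C7 stands a carbon with four non-hydrogen neighbours: C7, a methyl group, an amino group and a hydroxyl group. None of those three groups carries a label.

Which bonds change? Look at isobutane, where two bonds are lost. C1-C3 breaks, and that parts the methyl group C3 from C1. C2-H2 breaks at the neighbouring methyl group. Two bonds form, both at the aldehyde. C7-C3 forms at the carbonyl carbon, and O8-H2 forms at its oxygen. C1-C2 rises to a double bond, and C7-O8 drops to a single bond.

What do the reacting atoms look like at the saddle point? C1, C2, H2, O8, C7 and C3 form a ring of six atoms there.

And the products? One is propene, with its new double bond between C1 and C2. The other is a new secondary alcohol: C7 now bears the hydroxyl group of O8 and the methyl group C3, beside its hydrogen and the carbon with the amino group.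

In this class two molecules meet at the saddle point; level, geometries and harmonic frequencies: B3LYP-D3(BJ)/def2-SVP; ideal gases, 298.15 K, 1 atm each; barriers count from the separated molecules. A Gibbs free energy of activation adds to the electronic barrier the changes in zero-point energy, thermal enthalpy and, times minus the temperature, entropy. In free energy the barrier of this step reads 99.3 kcal/mol, in electronic energy 89.5 kcal/mol: they differ by the correction, +9.8 kcal/mol. +12.3 kcal/mol is the entropy term by itself: where two molecules moved and turned freely, one unit does so at the saddle point, and the rest has become vibration. Over 48 counted steps of the class: a median correction of +10.3 kcal/mol, +8.5 kcal/mol to +12.5 kcal/mol for four in five; this step's correction lies inside that range. For a further step of the class: its electronic barrier plus 10.3 kcal/mol, margin 2.2 kcal/mol: enough in at least four of five counted steps. Here: 99.8 kcal/mol by the sum, 99.3 kcal/mol by the calculation: 0.5 kcal/mol apart, inside the margin. On the same geometries the more reliable ωB97M-V/def2-TZVP gives this step an electronic barrier of 98.6 kcal/mol.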